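Begin with the bonds that change, and keep your eye on two hydrogens as you read the step: `c1ccc2c(c1)c1ccc3c([CH:5]=[O:4])cn4c3c1n2CCCC4.[RuH:6]<-1<-2<-3<-4<-56(<-[cH]7[c]1(C)[cH]2[c]5(C)[cH]4[c]73C)<-[NH:1](CC[O]6)C>>c1ccc2c(c1)c1ccc3c([CH2:5][OH:4])cn4c3c1n2CCCC4.[Ru:6]<-1<-2<-3<-4<-56(<-[c]7([cH]1[c]5(C)[cH]2[c]4(C)[cH]73)C)[O]CC[N:1]6C`

As drawn, C5-H6 and O4-H1 form, and Ru6-H6 and N1-H1 break. What happens here is the reduction of a carbonyl group by a ruthenium hydride and the amine bound beside it. Look at the left-hand partner of the start: C5 is an aldehyde carbon, with O4 as its oxygen, and it hangs on a fused aromatic ring system whose nitrogens are tied together by a chain of methylene groups. The origin of both energies and geometries is the neural network potential OrbMol v2. Now turn to the other partner. What sits on the metal? In the starting complex Ru6 carries mesitylene and an amino alkoxide. You can also read that N1 carries a methyl group and H1, that a carbon chain leads from N1 to the oxygen on Ru6, closing a ring through the metal, and that H6 sits on Ru6 itself. How do you read the drawing of that ring ligand? Arrows mark atoms through which ligands lend electrons to the metal, and arrows from neighbouring carbons stand for one side-on hold. On the far side of the step, C5 and O4 belong to a primary alcohol on the same ring system, while N1 and the oxygen both stay on Ru6.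

Now for what the drawing leaves open. Which way round do the partners meet? The aromatic ring on C5 faces the ring ligand of Ru6, and the opposite arrangement was not computed. Do they drift apart at either end? At the start and at the end the two drawn molecules make up one complex. Does the step pause on its way? The path runs through to the alcohol, and it is less sure that no ion pair, with the hydride alone moved, lies on the way behind a saddle point of its own. How much of the catalysis do you see here? This is a single step of the cycle, from a complex taken as already formed.

Where has H6 got to? Ru6-H6 comes to 1.96 Å in the transition structure, and at the saddle point C5-H6 reads 1.22 Å. And H1? At the saddle point N1-H1 comes to 1.14 Å, and O4-H1 is 1.39 Å in the transition structure. At this saddle point the hydride has already moved over and the proton is the atom on the move. Both hydrogens travel along a line between their partners: the angle Ru6-H6-C5 is 153° at the transition state, and at the saddle point the angle N1-H1-O4 comes to 171°. What of the atoms left behind? At the transition state O4-C5 reads 1.33 Å, and at the saddle point Ru6-N1 stands at 2.12 Å. No bond lengths are given for the start and the end, as too few were checked.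

OrbMol v2 imitates ωB97M-V in def2-TZVPD. Zero-point energy is missing from the electronic energies, and a hydrogen moves in this step. Counting starts at the starting minimum, with gas-phase electronic energy; a small network taught on related steps at ωB97M-V/def2-TZVPD corrected the electronic energies. What does the climb cost you? It takes a barrier of 16.4 kcal/mol. One arrangement and conformer of the partners was followed, and a lower one may exist. And once you are over the top? Counted from the start, the final form is 1.9 kcal/mol higher, and the end then faces a return barrier of 14.5 kcal/mol.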